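I start at the reactant end of the path. Two separate molecules stand there, and every bond is still as drawn. The reaction as drawn is `[CH:6]#[N+:5][CH2-:3].COC(OC)[C:8]1=[CH:9]CCC1>>COC(OC)[C@:8]12CCC[C@H:9]1[CH2:3][N:5]=[CH:6]2`. As drawn, from left to right, this step is a 1,3-dipolar cycloaddition of a nitrile ylide to an alkene.

I read the left side atom by atom. The ylide is a chain of three heavy atoms: C6, N5, C3. C6 carries one hydrogen and a triple bond to N5. N5 holds the formal plus charge. C3 is a methylene end with the formal minus charge. The alkene is a five-membered ring. Its double bond joins C8 and C9. C8 also carries a carbon with two methoxy groups. C9 carries one hydrogen.

Now I read the right side. C6 is joined to C8, so C6-C8 is one new bond. C3 is joined to C9, so C3-C9 is the other. Two bonds form. C8-C9 drops to a single bond, and N5-C6 drops from a triple to a double bond. The carbon with the two methoxy groups stays on C8. The product has two five-membered rings that share one bond. That settles what changes. What stays open is how the path gets there, and I take it in order.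

I fix my terms now. Energies are given in electronic energy at B3LYP-D3(BJ)/def2-SVP in the gas phase and a barrier is counted from the complex of the two partners, unless something else is named. By bond order is meant the Wiberg bond order in the IAO basis, by charge the IAO charge.

The atoms I watch now are C6 and C8, then C3 and C9. 3% into the stretch of the path in which the bonds change, the electronic energy at B3LYP-D3(BJ)/def2-SVP in the gas phase stands at 7.3 kcal/mol above the complex of the two partners; C6-C8 is 2.71 Å long (bond order 0.06), C3-C9 is 2.79 Å long (0.06).

Where on the path does the transition state lie? 32% of the stretch of the path in which the bonds change lies before the transition state. How high does that saddle point stand? The climb comes out as an 11.2 kcal/mol barrier above the complex of the two partners, in electronic energy at B3LYP-D3(BJ)/def2-SVP in the gas phase. Beside it stands a 12.4 kcal/mol barrier above the complex of the two partners, in electronic energy at ωB97M-V/def2-TZVP//B3LYP-D3(BJ)/def2-SVP in the gas phase.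

How far have the two forming bonds come at that point? At the transition state the two forming bonds stand, on average, at 24% of their change in bond order; under 40% counts as early and over 60% as late, so it is early; the per cent of the stretch measures something else, the place on the way.

Do C3-C9 and C6-C8 change together or one after the other? Along the path C3-C9 and C6-C8 change together. At what point of the stretch is each new bond half changed? C6-C8 is half changed at 52% of the stretch of the path in which the bonds change, and C3-C9 is half changed at 50% of that stretch. The path runs in one stage.

I move on along the path and look again at C6-C8 and C3-C9. 77% into the stretch of the path in which the bonds change, the electronic energy at B3LYP-D3(BJ)/def2-SVP in the gas phase stands at 21.8 kcal/mol below the complex of the two partners; C6-C8 is 1.92 Å long (bond order 0.77), C3-C9 is 1.96 Å long (0.82). The point at 77% of that stretch is not the path's end: its energy stands 41.6 kcal/mol above the minimum at the product end of the path. The step has a reaction energy that comes to -63.4 kcal/mol between the minima at the two ends of the path, in electronic energy at B3LYP-D3(BJ)/def2-SVP in the gas phase. On the same geometries the more reliable ωB97M-V/def2-TZVP gives this step a reaction energy of -71.2 kcal/mol.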